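A: On seeing `C[CH:1](C)[C:6](=O)/[C:8](N)=[CH:5]/N` go to `C[CH:1](C)[CH:5](N)[C:8](N)=[C:6]=O`, the forecaster thought of an alkyl group walking across a three-carbon frame. C1, the isopropyl carbon, starts on the carbonyl carbon C6. It ends on C5, the terminal carbon of the alkene that bears an amino group.

B: Let me read the bonds off the drawing. C1-C5 forms and C1-C6 breaks. C8, with its own amino group, stays between C6 and C5 throughout. No bond to hydrogen changes.

A: Right. The forecaster reasoned that C1 would have to bridge C5 and C6 through a four-centre arrangement. It reasoned that such a bridge should be costly. The forecaster argued that the secondary carbon C1 would leave a fairly stabilised fragment once its old bond loosened. It thought the two amino groups would push electron density into the frame and soften the cost further. The barrier was still expected to be that of a difficult alkyl shift, moderated by these groups.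

B: And the look of the saddle point?

A: The forecaster judged that the product should lie above the reactant in energy. It reasoned that a ketene would be the costlier functional group, and that the lost conjugation between alkene and carbonyl would add to this. From there it expected a late transition state. Both partial bonds were expected to be long, as for a bridging alkyl group, with the forming one guessed a little shorter than the breaking one.

B: Then let us go to the calculation, geometry before energy. What ring do the reacting atoms make?

A: A ring of four atoms: C1, C6, C8 and C5. The bond to be made ends as C1-C5 at 1.55 Å at the product end of the path. At the saddle point the optimised structure has C1-C5 at 2.23 Å at the transition state. For this distance, the forecast of 2.15 Å for C1-C5 came out 0.08 Å too short, which counts as a hit.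

B: And the bond that is given up?

A: It starts as C1-C6 at 1.53 Å at the reactant end of the path, and the computed saddle point has C1-C6 at 2.19 Å at the transition state. The forecast of 2.25 Å for C1-C6 came out 0.06 Å too long, which counts as a hit.

B: How do the two partial bonds compare?

A: C1-C6 at the transition state, 2.19 Å, is shorter than C1-C5, 2.23 Å.

B: Lengths are one measure. What do the bond orders say about how far the change has come?

A: A word on definitions: bond orders are Wiberg bond orders in the IAO basis and charges are IAO charges, at B3LYP-D3(BJ)/def2-SVP. The migrating carbon shows a C1-C5 bond order of 0.36 at the transition state and a C1-C6 bond order of 0.35. In the frame there is a C6-C8 bond order of 1.48 and a C8-C5 bond order of 1.08.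

B: And as shares of the whole change?

A: C1-C5 stands at 37% of its change in bond order, and C1-C6 stands at 64% of its change in bond order. The two forming and breaking bonds have made 50% of their change in bond order on average. Along the path the bonds change in one stage.

B: Where does that put the saddle point on the path?

A: On its position, the blind forecast that the transition state would be late does not hold: this is a central transition state.

B: Now the energies. What is the convention?

A: As follows: unless something else is named, an energy here is an electronic energy at ωB97M-V/def2-TZVP on geometries from B3LYP-D3(BJ)/def2-SVP in the gas phase, and a barrier is counted from the minimum at the reactant end of the path. Between the two minima the calculation finds a reaction energy in electronic energy between the minima at the two ends of the path at ωB97M-V/def2-TZVP//B3LYP-D3(BJ)/def2-SVP in the gas phase that comes to 26.1 kcal/mol.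

B: And the height of the climb?

A: The shift of C1 comes with an 80.9 kcal/mol barrier in electronic energy above the minimum at the reactant end of the path at ωB97M-V/def2-TZVP//B3LYP-D3(BJ)/def2-SVP in the gas phase. Regarding this height, the blind forecast of 48.0 kcal/mol for the barrier in electronic energy above the minimum at the reactant end of the path at ωB97M-V/def2-TZVP//B3LYP-D3(BJ)/def2-SVP in the gas phase came out 32.9 kcal/mol too low.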